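Given `CC[C:6](=[O:4])/[C:1](C)=[C:7](/C)[O:3][SiH:2](C)C>>CC/[C:6]([O:4][SiH:2](C)C)=[C:1](\C)[C:7](C)=[O:3]`, which bonds change, and what stands at the reacting atoms? O4-Si2 has to form and O3-Si2 has to break. The step drawn here, read from left to right, is a 1,5-shift of a silyl group between the two oxygens of a silyl enol ether of a 1,3-dicarbonyl compound. In the reactant, C7 carries a methyl group and O3, and O3 carries Si2, a silicon that bears one hydrogen and two methyl groups. C7 is double-bonded to C1, which bears a methyl group and is joined to C6. C6 carries an ethyl group and is the carbon of the ketone, with O4 as its oxygen. As drawn, O3 and C6 stand on the same side of C1-C7. Si2 passes from O3 to O4. C1-C7 drops to a single bond, C6-C1 rises to a double bond, O4-C6 drops to a single bond and C7-O3 rises to a double bond. The product has its ketone at C7, with O3 as the oxygen and a methyl group on that carbon. Its silylated oxygen O4 stands on C6, next to the ethyl group. As drawn, O4 and C7 stand on the same side of C6-C1. The zero of every barrier is the reactant at its lowest located minimum; nothing was optimised in a solvent model: the gas-phase geometries are kept, and the energy in such a model is computed on them as they are; one level serves throughout, B3LYP-D3(BJ)/def2-SVP, and the energies are electronic. This step's barrier stands at 4.5 kcal/mol in a conductor-like polarizable continuum model of acetonitrile and at 4.1 kcal/mol in the SMD (solvation model based on density) continuum model of acetonitrile: a change of -0.4 kcal/mol. Among the steps counted for the class, 171 in all, the median of the shifts is -0.2 kcal/mol, and -0.3 kcal/mol to -0.2 kcal/mol is the span of eight in ten; this step is one of the counted; it lies below that span. For a further step that belongs to this class, the barrier in the conductor-like model of acetonitrile less 0.2 kcal/mol serves as the estimate of the one in the SMD model of acetonitrile, plus or minus 0.1 kcal/mol (so far does the span reach from its median); the margin takes up the spread of the shift: how near a continuum model comes to a real solvent is another matter. Worked through for this step, 4.5 kcal/mol less 0.2 kcal/mol equals 4.3 kcal/mol; the calculation in the SMD model of acetonitrile gives 4.1 kcal/mol, so that 0.2 kcal/mol lies between the two, outside the margin; without the 0.2 kcal/mol of the rule the gap is 0.4 kcal/mol.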